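In the step `[H]/[N:4]=[C:6](/C)N.N[CH2:3][CH2:5][NH2:8]>>C[C:6](N)([NH2:4])[CH2:3]N.[NH:8]=[CH2:5]`, the bonds to be made are C3-C6 and H8-N4, and the bonds to be broken are C3-C5 and N8-H8. A class means here the same pattern of bonds that form, break or change their order, between the same elements; its members are steps of two public data sets, computed anew. One reactant, `[H]/[N:4]=[C:6](/C)N`, is acetamidine, an uncharged molecule in which C6 carries a methyl group and an amino group and is double-bonded to N4, and N4 bears one hydrogen. The other reactant, `N[CH2:3][CH2:5][NH2:8]`, is ethylenediamine, likewise uncharged: a chain of two methylene carbons, C3 and C5, with an amino group at each end. The amino group on C3 stays attached to C3 and has no labelled atom in it. The amino group on C5 contains N8, which bears two hydrogens, and H8 is one of them. Two transfers make up the step. The methylene carbon C3 passes with its amino group from C5 to C6, and H8 passes from N8 to N4. The central carbon-carbon bond of the diamine is therefore cut, and the chain falls into two pieces. C5-N8 rises to a double bond, and C6-N4 drops to a single bond. At the saddle point the reacting atoms form a ring of six atoms, in the sequence C3, C5, N8, H8, N4, C6. The product `C[C:6](N)([NH2:4])[CH2:3]N` has a new carbon-carbon bond, and C6 now bears a methyl group, two amino groups and an aminomethyl group. The second product, `[CH2:5]=[NH:8]`, is methanimine, with two hydrogens on C5 and one on N8. On geometries from B3LYP-D3(BJ)/def2-SVP throughout: electronic energies in the gas phase, with barriers from the separated molecules. -7.7 kcal/mol: by so much this step's barrier moves from B3LYP/def2-SVP, 76.5 kcal/mol, to B3LYP-D3(BJ)/def2-SVP, 68.8 kcal/mol. The class's own record, 88 steps computed alike: a median move of -7.2 kcal/mol, eight of ten from -8.4 kcal/mol to -5.7 kcal/mol: this step lies inside that span. For a next step of this class computed alike: add the class's median to the barrier at B3LYP/def2-SVP and allow for 1.5 kcal/mol: in eight of ten or more of these steps the sum lay that near the barrier at B3LYP-D3(BJ)/def2-SVP. This step's own sum, 69.3 kcal/mol, misses its barrier at B3LYP-D3(BJ)/def2-SVP by 0.5 kcal/mol: within the allowance; with nothing added the two barriers lie 7.7 kcal/mol apart; this step is itself among the 88 steps counted.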